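`C[N+:9](C)([CH2:3][CH3:4])[CH-:8][c:5]1ccccc1F`

H4-C8 forms in the reaction `C[N+:9](C)([CH2:3][CH3:4])[CH-:8][c:5]1ccccc1F>>[CH2:4]=[CH2:3].C[N:9](C)[CH2:8][c:5]1ccccc1F`. H4-C4 breaks in the same step. C3-N9 breaks as well. As drawn, from left to right, this step is an alpha',beta elimination of a free ammonium ylide over five centres, the ylide carbon taking the beta hydrogen, giving an alkene and a tertiary amine. The reactant `[CH3:4][CH2:3][N+:9](C)(C)[CH-:8][c:5]1ccccc1F` is an overall neutral molecule with formal charges on two adjacent atoms: N9 carries the positive charge and C8 the negative one. N9 bears two methyl groups, an ethyl group attached through C3, and C8. C8 bears one hydrogen and C5, a carbon of a benzene ring whose neighbouring ring carbon carries fluorine. Within the ethyl group, C3 is a methylene carbon and C4 a methyl carbon, with H4 among its three hydrogens. Two separate molecules stand on the product side. One is ethene, `[CH2:4]=[CH2:3]`, built from C3 and C4, each with two hydrogens; C4-C3 rises to a double bond. The other is the tertiary amine `C[N:9](C)[CH2:8][c:5]1ccccc1F`, in which N9 is neutral and bears the two methyl groups and C8. H4 passes from C4 to C8, which is now an uncharged methylene carbon between N9 and the fluorinated ring. Reaction energies are differences between the separate, relaxed molecules of the two sides; the comparison is of electronic energies in the gas phase; one set of geometries, optimised at B3LYP-D3(BJ)/def2-SVP, serves both levels. This step's reaction energy reads -32.5 kcal/mol at B3LYP/def2-SVP and -24.8 kcal/mol at B3LYP-D3(BJ)/def2-SVP; the shift is +7.7 kcal/mol. Within the class, over 34 counted steps, the shift has its median at +7.7 kcal/mol; +6.8 kcal/mol to +7.9 kcal/mol holds eight of ten; this step, one of those counted, lies inside that span. For a further step of this class, add 7.7 kcal/mol to the value at B3LYP/def2-SVP, and the result estimates that step's reaction energy at B3LYP-D3(BJ)/def2-SVP, usually to within 0.9 kcal/mol, as far as that span reaches from the median; the margin is on the shift between the two levels alone, not on how accurate either level is. On this step -32.5 kcal/mol plus 7.7 kcal/mol gives -24.8 kcal/mol, which is the value computed at B3LYP-D3(BJ)/def2-SVP to the tenth.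

How often such an estimate holds was counted on some computed cases of the class; for further cases it may hold less often.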